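In `COC(=O)[c:2]1[n:3][n:10][cH:4][n:6][n:11]1.CC(C)[C:8]#[CH:1]>>COC(=O)[C@:2]12[N:3]=[N:10][C@H:4]([N:6]=[N:11]1)[C:8](C(C)C)=[CH:1]2` the bonds to make are C2-C1 and C4-C8, and no bond breaks as drawn. Start with the ring of the first partner: C2, N3, N10, C4, N6 and N11 make a six-membered ring, C2 carries the ester group, and C2 and C4 stand opposite each other. In the second partner, C8 carries the isopropyl group and C1 carries the hydrogen. Around the ring, C2-N3, C2-N11, N10-C4 and N6-C4 drop to a single bond, while N3-N10 and N11-N6 rise to a double bond. The two alkyne carbons stay joined, by a double bond in the product. That product is a bicycle with C2 and C4 as bridgeheads and three two-atom bridges: N3 and N10, N11 and N6, C1 and C8. As drawn, from left to right, this step is a Diels-Alder reaction of an azine with an alkyne.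

The saddle point and the minima on both sides were optimised at B3LYP-D3(BJ)/def2-SVP, and two further levels are single points on those geometries. What is open: how high is this saddle point, and how far does that number differ from level to level? Here the level is B3LYP-D3(BJ)/def2-SVP in the gas phase, energies are told in electronic energy and a barrier is measured from the separated molecules, save where something else is named. The calculation finds a barrier of 9.0 kcal/mol at B3LYP-D3(BJ)/def2-SVP in the gas phase, in electronic energy, above the separated molecules. The first single point returns a barrier of 13.6 kcal/mol at M06-2X/def2-TZVP//B3LYP-D3(BJ)/def2-SVP in the gas phase, in electronic energy, above the separated molecules. The second single point comes to a barrier of 6.0 kcal/mol at PBE0-D3(BJ)/def2-SVP//B3LYP-D3(BJ)/def2-SVP in the gas phase, in electronic energy, above the separated molecules.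

Now the product end of the step, with `COC(=O)[C@]12C=C(C(C)C)[C@H](N=N1)N=N2` set against its two starting molecules. The geometry's own level has a reaction energy of -45.4 kcal/mol at B3LYP-D3(BJ)/def2-SVP in the gas phase, in electronic energy, between the separate, relaxed molecules of the two sides. Next on my list stands a reaction energy of -41.9 kcal/mol at M06-2X/def2-TZVP//B3LYP-D3(BJ)/def2-SVP in the gas phase, in electronic energy, between the separate, relaxed molecules of the two sides. The remaining entry is a reaction energy of -54.6 kcal/mol at PBE0-D3(BJ)/def2-SVP//B3LYP-D3(BJ)/def2-SVP in the gas phase, in electronic energy, between the separate, relaxed molecules of the two sides.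

Note to self: keep each number tied to its level. Now the shifts of the barrier against the geometry's own level, in the same order as before. Set against B3LYP-D3(BJ)/def2-SVP, M06-2X/def2-TZVP//B3LYP-D3(BJ)/def2-SVP raises the barrier, counted from the separated molecules, by 4.6 kcal/mol; both barriers are in electronic energy in the gas phase. For the second single point, set against B3LYP-D3(BJ)/def2-SVP, PBE0-D3(BJ)/def2-SVP//B3LYP-D3(BJ)/def2-SVP lowers the barrier, counted from the separated molecules, by 3.0 kcal/mol; both barriers are in electronic energy in the gas phase.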